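What stands on the reacting atoms? In `CCC[C:9]#[N+:8][S-:2]` a propyl group sits on C9, and C9 is joined by a triple bond to N8. N8 also carries S2, the terminal atom of this chain. N8 bears the formal positive charge and S2 the formal negative one. In `C[C:7](CC#N)=[CH2:1]` C7 carries a methyl group and a cyanomethyl group, and its double bond runs to C1, a methylene end.

What is drawn on the other side? The product is `CCC[C:9]1=[N:8][S:2][CH2:1][C@@:7]1(C)CC#N`. The step drawn here, read from left to right, is a 1,3-dipolar cycloaddition of a nitrile sulfide to an alkene.

Which bonds are new on the product side? C9-C7 forms and S2-C1 forms. These two new bonds close a five-membered ring of C9, N8, S2, C1 and C7.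

Which bonds are gone? None is lost outright. C7-C1 drops to a single bond, and C9-N8 is drawn triple in the nitrile sulfide and double in the product.

What stands at the reacting atoms in the product? C7 has four carbon neighbours: C1, C9, the methyl carbon and the methylene of the cyanomethyl group. It is drawn as a stereocentre of one configuration, and the cyano group lies outside the ring. C1 is a methylene between S2 and C7. The product carries no formal charges as drawn.

By reaction energy is meant the difference between the separate, relaxed molecules of the two sides; both levels are run on one set of geometries, from B3LYP-D3(BJ)/def2-SVP; the comparison is of electronic energies in the gas phase. At M06-2X/def2-TZVP this step's reaction energy is -43.4 kcal/mol; at ωB97M-V/def2-TZVP it is -49.3 kcal/mol, a shift of -5.9 kcal/mol. For this class (792 counted steps), the shift has a median of -6.0 kcal/mol, eight of ten from -6.6 kcal/mol to -5.3 kcal/mol; among those counted, this step lies inside that span. Given a further step of the class, take 6.0 kcal/mol off its reaction energy at M06-2X/def2-TZVP to estimate the one at ωB97M-V/def2-TZVP, give or take 0.7 kcal/mol, as far as that span reaches from the median; it is the shift's spread that the margin measures: how near either level comes to the true value is another matter. Applied to this step, the rule turns -43.4 kcal/mol into -49.4 kcal/mol (less 6.0 kcal/mol); the value computed at ωB97M-V/def2-TZVP is -49.3 kcal/mol; the two values lie 0.1 kcal/mol apart, inside the margin.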